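Three bonds have to be made or broken in `C[CH:3](C)[S:9][S@:6](C1CC1)=[O:7]>>C[C:3](C)=[S:9].C1CC1[S:6][OH:7]`: H3-O7 forms, H3-C3 breaks and S9-S6 breaks. Beyond those, C3-S9 rises to a double bond and S6-O7 drops to a single bond. The hydrogen H3 starts on C3, the carbon that carries two methyl groups and S9, and it ends on O7, the oxygen on S6. The cyclopropyl ring on S6 stays intact. At the transition state the reacting atoms H3, C3, S9, S6 and O7 form a ring of five atoms.

The step drawn here, read from left to right, is a syn elimination of a thiosulfinate over five centres, giving a thiocarbonyl compound and a sulfenic acid.

Anyone planning around this step wants one figure for the barrier, and that raises plain questions. How high is it? Which kind of energy is being quoted? From what point on the path is the count made?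

What follows is electronic energy at ωB97M-V/def2-TZVP on geometries from B3LYP-D3(BJ)/def2-SVP in the gas phase, with each barrier counted from the reactant at its lowest located minimum, wherever nothing else is named. The saddle point of this step stands at a barrier of 31.4 kcal/mol at ωB97M-V/def2-TZVP//B3LYP-D3(BJ)/def2-SVP in the gas phase, in electronic energy, above the reactant at its lowest located minimum.

Now the other kinds of energy, taken one at a time for the same saddle point. With zero-point energy included, the step has a barrier of 27.5 kcal/mol at ωB97M-V/def2-TZVP//B3LYP-D3(BJ)/def2-SVP in the gas phase, in electronic energy with zero-point energy, above the reactant at its lowest located minimum. Enthalpy gives a barrier of 27.4 kcal/mol at ωB97M-V/def2-TZVP//B3LYP-D3(BJ)/def2-SVP in the gas phase, in enthalpy, above the reactant at its lowest located minimum. Free energy gives a barrier of 27.7 kcal/mol at ωB97M-V/def2-TZVP//B3LYP-D3(BJ)/def2-SVP in the gas phase, in free energy (harmonic, 1 atm), above the reactant at its lowest located minimum.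

The treatment of low modes after Grimme places each vibration's entropy between that of a harmonic oscillator and that of a free rotor, the softer vibrations sitting closer to the rotor, while zero-point energy and enthalpy stay harmonic. That treatment gives a barrier of 27.6 kcal/mol at ωB97M-V/def2-TZVP//B3LYP-D3(BJ)/def2-SVP in the gas phase, in free energy (low modes after Grimme, 1 atm), above the reactant at its lowest located minimum.

The standard state comes next. The harmonic route now gives a barrier of 27.7 kcal/mol at ωB97M-V/def2-TZVP//B3LYP-D3(BJ)/def2-SVP in the gas phase, in free energy (harmonic, 1 M), above the reactant at its lowest located minimum. The route with treated low modes gives a barrier of 27.6 kcal/mol at ωB97M-V/def2-TZVP//B3LYP-D3(BJ)/def2-SVP in the gas phase, in free energy (low modes after Grimme, 1 M), above the reactant at its lowest located minimum.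

What about the starting point? This is one molecule, with no partner to separate from, but the path has a minimum of its own at the reactant end. Counting from there, the step has a barrier of 30.2 kcal/mol at ωB97M-V/def2-TZVP//B3LYP-D3(BJ)/def2-SVP in the gas phase, in electronic energy, above the minimum at the reactant end of the path.

Where does the step lead? The path ends with an 8.8 kcal/mol reaction energy at ωB97M-V/def2-TZVP//B3LYP-D3(BJ)/def2-SVP in the gas phase, in electronic energy, between the minima at the two ends of the path. The same path shows a 0.8 kcal/mol reaction energy at B3LYP-D3(BJ)/def2-SVP in the gas phase, in electronic energy, between the minima at the two ends of the path.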